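What could the forecaster see, and what could it not? It had the structures and the bonds that change, and it had no number from the calculation. The step as drawn is `Br[C:8]([CH:7]=[CH2:4])=[CH2:6].C/[N:1]=[CH:3]/c1cccc(C#N)c1>>C[N:1]1[CH2:6][C:8](Br)=[CH:7][CH2:4][C@@H:3]1c1cccc(C#N)c1`. The step drawn here, read from left to right, is a hetero-Diels-Alder reaction of a diene with a heterodienophile. Partner A is `[CH2:4]=[CH:7][C:8](=[CH2:6])Br`, which bears C4, C6, C7 and C8, and partner B is `C/[N:1]=[CH:3]/c1cccc(C#N)c1`, which bears N1 and C3. Two bonds form, C4-C3 and C6-N1, and the product holds a six-membered ring containing N1. The drawing also places bromine on C8, a methyl group on N1, and on C3 an aryl ring that bears a cyano group.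

What has to be known first? The height of the barrier comes first, and the forecaster started from the substituents. It reasoned that the cyano group on the ring would lower the acceptor orbital of the imine only modestly. It reasoned that the methyl group on nitrogen should work against activation. The forecaster judged that bromine on C8 would neither strongly raise nor lower the donor orbital of the diene. The forecaster reasoned that no acid or metal on the nitrogen would help the neutral imine over its barrier.

Which of the two bonds should run ahead? The forecaster argued that the two forming bonds should be unequal. It reasoned that C3 would be the electrophilic end and C4 a good nucleophilic site, so C4-C3 should be the more advanced. The forecaster expected the lone pair on N1 to repel the approaching C6, and it expected C6-N1 to lag behind. The forecaster concluded that the transition state should sit roughly midway along the path.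

How high, then, is the climb? Unless something else is named, barriers are counted from the separated molecules and given in electronic energy with zero-point energy, in the gas phase, at ωB97M-V/def2-TZVP//B3LYP-D3(BJ)/def2-SVP. Does one functional suffice to answer that? One set of structures, the saddle point and the minima on both sides as optimised at B3LYP-D3(BJ)/def2-SVP, gives a barrier in electronic energy with zero-point energy above the separated molecules in the gas phase of 16.2 kcal/mol at B3LYP-D3(BJ)/def2-SVP, 20.1 kcal/mol at B3LYP-D3(BJ)/def2-TZVP, 19.6 kcal/mol at M06-2X/6-31G(d), 23.4 kcal/mol at ωB97X-D/def2-TZVP and 23.8 kcal/mol at ωB97M-V/def2-TZVP. The blind forecast of 28.0 kcal/mol for the barrier in electronic energy with zero-point energy above the separated molecules at ωB97M-V/def2-TZVP//B3LYP-D3(BJ)/def2-SVP in the gas phase turned out 4.2 kcal/mol too high. And what lies at the far end of the path? The overall step comes with a -28.2 kcal/mol reaction energy at ωB97M-V/def2-TZVP//B3LYP-D3(BJ)/def2-SVP in the gas phase, in electronic energy with zero-point energy, between the separate, relaxed molecules of the two sides.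

Which frontier orbitals lie closer in energy? The gap from the HOMO of partner B to the LUMO of partner A at B3LYP-D3(BJ)/def2-SVP, 5.9 eV, is larger than the gap from the HOMO of partner A to the LUMO of partner B at B3LYP-D3(BJ)/def2-SVP, 4.7 eV.

What does the saddle point itself look like? It has a single imaginary frequency of 460i cm-1. The optimised structure has C4-C3 measuring 2.75 Å at the transition state. The forecast of 2.15 Å for C4-C3 turned out 0.60 Å too short. The second forming bond appears with C6-N1 measuring 1.84 Å. The forecast of 2.45 Å for C6-N1 turned out 0.61 Å too long.

Distances leave the bonding itself open. The bond orders are of Wiberg's kind, in the IAO basis and the charges are IAO charges, at B3LYP-D3(BJ)/def2-SVP. The two forming bonds carry a bond order of 0.17 for C4-C3 at the transition state and a bond order of 0.54 for C6-N1. C4-C3 has covered 17% of the way to its product bond order, and C6-N1 has covered 55% of the way to its product bond order. The forecast that C4-C3 would run ahead of C6-N1 does not hold. On average the two forming bonds stand at 36% of their change in bond order. Does charge pass between the partners? Partner B has given up 0.04 e of charge at the transition state, and partner A has taken up 0.04 e of charge at the transition state. What of the sequence along the path? Along the path the bonds change in one stage, and along the path C6-N1 changes before C4-C3.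

One question remains: where on the path does the saddle point lie? The blind forecast that the transition state would be central does not hold: this is an early transition state.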